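`F/[CH:6]=[CH:7]/[CH2:5][O:3][CH:4]=[CH2:8]`

The reactant carries its one fluorine atom on C6, an alkene carbon that also bears one hydrogen. The neighbouring alkene carbon C7 bears one hydrogen and links to C5, a methylene group bonded to the ether oxygen O3, and the double bond has fluorine and C5 trans across it. On the other side of O3 stands a vinyl group: C4 bears one hydrogen and is doubly bonded to C8, a methylene end. The reactant is therefore an allyl vinyl ether, and its chain runs C6, C7, C5, O3, C4, C8, with one alkene carbon at each terminus. The reaction as labelled is `F/[CH:6]=[CH:7]/[CH2:5][O:3][CH:4]=[CH2:8]>>F[C@H:6]([CH2:8][CH:4]=[O:3])[CH:7]=[CH2:5]`. This is a Claisen rearrangement. The two chain ends join: C8-C6 forms, and O3-C5 breaks in the same step. The double bonds shift along the chain: C4-O3 rises to a double bond, C5-C7 rises to a double bond, C8-C4 drops to a single bond and C7-C6 drops to a single bond. The fluorine atom stays on C6, and none of the changing bonds involves it. The product, `[CH2:5]=[CH:7][C@H:6](F)[CH2:8][CH:4]=[O:3]`, is an aldehyde. Its carbonyl carbon C4 is joined through the methylene group C8 to C6, and C5 is now the methylene end of a vinyl group on C6. C6 has changed from an alkene carbon into a stereocentre bearing fluorine, hydrogen, C7 and C8. At the saddle point the reacting atoms form a ring of six atoms with a boat shape. Each number in a solvent rests on single points at the gas-phase geometries, in electronic energy at B3LYP-D3(BJ)/def2-SVP, and is set against the gas phase; the barrier is counted from the minimum at the reactant end of the path; up to 0.5 kcal/mol counts as about the same. The calculation finds a barrier of 30.8 kcal/mol in the gas phase for this rearrangement. In acetonitrile the conductor-like model lowers the barrier by 1.1 kcal/mol and SMD lowers it by 1.1 kcal/mol. In toluene the conductor-like model lowers the barrier by 0.6 kcal/mol and SMD lowers it by 0.9 kcal/mol. Between the two solvents in the conductor-like model the barrier differs by 0.5 kcal/mol, which counts as about the same. The charges are IAO charges. The labelled atoms are O3, C4, C5, C6, C7 and C8, the chain of the reactant as drawn; at them C8-C6 forms, O3-C5 breaks, C4-O3 rises to a double bond, C5-C7 rises to a double bond, C8-C4 drops to a single bond and C7-C6 drops to a single bond. At the transition state the labelled atoms bear 0.31 e more charge, signs aside, than at the reactant end of the path. Of every 100 steps computed alike whose labelled atoms bear over 0.10 e more charge, signs aside, at the transition state, acetonitrile in the conductor-like model lowers the barrier in 64, leaves it about the same in 20 and raises it in 16: this step is one of the 64 with the lower barrier; in SMD acetonitrile lowers this step's barrier.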